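Take a look at the drawing with me. Here is the reaction as drawn: `[H]/N=[C:2](C(C)(C)O)\[N+:8](=[CH:7]\C)[CH2-:6]>>[H]/N=[C:2](/C(C)(C)O)[CH2:6]/[N:8]=[CH:7]\C`. Start on the left, at C2. It carries three groups: a nitrogen joined to it by a double bond and holding one hydrogen, a carbon with two methyl groups and a hydroxyl group, and N8. Now go to N8, which has the positive formal charge. Besides C2 you find C6 on it, a methylene end with the negative formal charge, and C7, joined to N8 by a double bond and bearing a methyl group. Now read the right side. C2 keeps its nitrogen and its carbon with the hydroxyl group, and its third partner is C6. N8 holds C6 and C7, and the formal charges are gone. You can read off the change from that: C6-C2 forms and C2-N8 breaks, so C2 moves from N8 to C6 with both its groups. C6-N8 is drawn single on both sides, and C7-N8 is drawn double on both sides. At the transition state C2, C6 and N8 make up a ring of three atoms, and C7 stands outside it.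

You will want to follow this along the path, so two conventions come next. What follows is electronic energy at B3LYP-D3(BJ)/def2-SVP in the gas phase wherever nothing else is named, with each barrier counted from the minimum at the reactant end of the path. Also, the charges are IAO charges and the bond orders are of Wiberg's kind, in the IAO basis.

Keep your eye on C6, C2 and N8. 1% into the stretch of the path in which the bonds change, the electronic energy at B3LYP-D3(BJ)/def2-SVP in the gas phase stands at 11.8 kcal/mol above the minimum at the reactant end of the path; C6-C2 is 2.18 Å long (bond order 0.09), C2-N8 is 1.47 Å long (0.91).

Where does the transition state lie? The transition state lies at 38% of the stretch of the path in which the bonds change. How does that position count? Judged by how far the bond changes have come, the transition state is early. And what do you find at C6-C2 and C2-N8 at that saddle point? 38% into the stretch of the path in which the bonds change, the electronic energy at B3LYP-D3(BJ)/def2-SVP in the gas phase stands at 29.6 kcal/mol above the minimum at the reactant end of the path; C6-C2 is 1.80 Å long (bond order 0.54), C2-N8 is 1.56 Å long (0.71).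

How high is the climb? The climb comes out as a barrier of 29.6 kcal/mol in electronic energy above the minimum at the reactant end of the path at B3LYP-D3(BJ)/def2-SVP in the gas phase. Right beside it stands a barrier of 29.2 kcal/mol in electronic energy above the minimum at the reactant end of the path at ωB97M-V/def2-TZVP//B3LYP-D3(BJ)/def2-SVP in the gas phase. Along the path the bonds change in one stage.

Now go to C2-N8 and C6-C2 once more. For those two bonds, 100% into the stretch of the path in which the bonds change, the electronic energy at B3LYP-D3(BJ)/def2-SVP in the gas phase stands at 9.6 kcal/mol below the minimum at the reactant end of the path; C6-C2 is 1.53 Å long (bond order 0.95), C2-N8 is 2.09 Å long (0.07). At 100% of that stretch the path is not yet at its end: the energy there lies 21.5 kcal/mol above the minimum at the product end of the path. The calculation gives a reaction energy of -31.1 kcal/mol in electronic energy between the minima at the two ends of the path at B3LYP-D3(BJ)/def2-SVP in the gas phase.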